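`C[N+:7](=[CH2:5])[CH2-:2].CO/[CH:3]=[CH:1]/C>>CO[C@@H:3]1[CH2:2][N:7](C)[CH2:5][C@H:1]1C`

`CC/[CH:5]=[N+:7](\C)[CH2-:2].CO/[CH:3]=[CH:1]/C>>CC[C@H:5]1[N:7](C)[CH2:2][C@H:3](OC)[C@H:1]1C`

Taken from left to right as drawn, each of the two reactions is a 1,3-dipolar cycloaddition of an azomethine ylide to an alkene.

The single change between the two structures is on C5: where the hydrogen member has a hydrogen, the ethyl member has an ethyl group. On the left of each arrow stand two molecules. One is the ylide, with C5 double-bonded to N7, which carries the positive charge, and N7 single-bonded to C2, which carries the negative charge. The other is the alkene, with C1 double-bonded to C3, a methyl group on C1 and a methoxy group on C3. On the right stands one uncharged molecule, a five-membered ring with one nitrogen in it. Reading across, the right-hand side has two bonds that the left-hand side lacks: C5-C1 forms and C2-C3 forms. C5-N7 drops to a single bond, C1-C3 drops to a single bond, and the charges on N7 and C2 are gone. In the ethyl member the ethyl group sits on C5, an atom whose bonds change: on the left on the carbon double-bonded to N7, on the right on the ring carbon between N7 and C1.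

Gas phase and electronic energy are common to the four reaction energies; reactants and products keep the structures optimised at B3LYP-D3(BJ)/def2-SVP, at whichever level their energy is computed; one definition serves both members: right-hand side less left-hand side, taken between the separate, relaxed molecules of the two sides; two reaction energies within 1.0 kcal/mol of each other are too close to call; otherwise the more negative one is named as the lower.

The reaction energies at B3LYP-D3(BJ)/def2-SVP are -65.1 kcal/mol (the hydrogen member) and -67.8 kcal/mol (the ethyl member); the difference comes to 2.7 kcal/mol, and the lower value belongs to the ethyl member.

Taken at B3LYP-D3(BJ)/def2-TZVP, the reaction energy is -58.3 kcal/mol in the hydrogen member's case and -61.2 kcal/mol in the ethyl member's: a difference of 2.9 kcal/mol, and the ethyl member lies lower.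

The difference, the ethyl member's reaction energy less the hydrogen member's, is what a formal exchange would cost or give: the ethyl member's reaction forwards together with the hydrogen member's backwards.

The step from B3LYP-D3(BJ)/def2-SVP to B3LYP-D3(BJ)/def2-TZVP changes the reaction energy of the hydrogen member by +6.8 kcal/mol and that of the ethyl member by +6.6 kcal/mol; the difference between the two changes by 0.2 kcal/mol, from -2.7 kcal/mol to -2.9 kcal/mol.

The count for this class covers 603 pairs built from 487 reactions: one reaction energy shifts by 6.9 kcal/mol and a pair's difference by 0.5 kcal/mol (median sizes); in eight pairs out of ten the difference changes by 1.1 kcal/mol at most; ranking is possible at B3LYP-D3(BJ)/def2-SVP for 488 pairs: at B3LYP-D3(BJ)/def2-TZVP the ranking comes out the same in 441, opposite in none, too close to call in 47; the pairs counted for the class include this pair.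

On a further pair from this class, estimate the difference at B3LYP-D3(BJ)/def2-TZVP by the one at B3LYP-D3(BJ)/def2-SVP; eight times out of ten the two lie within 1.1 kcal/mol; of the 488 ranked pairs the ranking survives in 441; single reaction energies are shifted at least twice as much, 6.9 kcal/mol against 0.5 kcal/mol in the median; whether either level is right in itself, these counts do not say.

In this pair the difference changes by 0.2 kcal/mol, within the rule's 1.1 kcal/mol; at B3LYP-D3(BJ)/def2-SVP as at B3LYP-D3(BJ)/def2-TZVP, the lower reaction energy belongs to the ethyl member.

How often such an estimate holds was counted on some computed cases of the class; for further cases it may hold less often.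

On the same geometries the more reliable ωB97M-V/def2-TZVP gives reaction energies of -70.5 kcal/mol for the hydrogen member and -75.1 kcal/mol for the ethyl member.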